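`C/[CH:8]=[N+:3](/C)[O-:9].FC[C:6]#[CH:7]>>C[C@H:8]1[N:3](C)[O:9][CH:7]=[C:6]1CF`

`C/[CH:8]=[N+:3](/C)[O-:9].FC(F)(F)C[C:6]#[CH:7]>>C[C@@H:8]1[N:3](C)[O:9][CH:7]=[C:6]1CC(F)(F)F`

Read from left to right, both reactions drawn here are of one class: each is a 1,3-dipolar cycloaddition of a nitrone to an alkyne.

In both reactions the nitrone is the same molecule: C8 carries a methyl group and a hydrogen and is double-bonded to N3, which carries a second methyl group and a formal positive charge, and O9 on N3 carries a formal negative charge. The alkyne partner is terminal in both: C7 carries a hydrogen, and C6, triple-bonded to C7, carries a methylene carbon. Two bonds form, C8-C6 and O9-C7, and as drawn no bond breaks; C8-N3 drops to a single bond, and C6-C7 drops to a double bond. The first reaction drawn is the fluoro member, the second the trifluoromethyl member. They differ in one group, the substituent on that methylene carbon: a fluorine atom in the fluoro member, a trifluoromethyl group in the trifluoromethyl member. This group stands on the carbon next to C6, an atom of the new C8-C6 bond. Each product is a neutral five-membered ring of O9, N3, C8, C6 and C7, with a C6-C7 double bond, methyl groups on N3 and C8, and the side chain on C6.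

The zero of both barriers is the separated molecules; the numbers compared are electronic energies in the gas phase; one set of geometries, from B3LYP-D3(BJ)/def2-SVP, serves both levels; two barriers that lie 1.0 kcal/mol or less apart count as too close to call.

The barriers at B3LYP/def2-SVP are 12.5 kcal/mol for the fluoro member and 16.2 kcal/mol for the trifluoromethyl member; the gap is 3.7 kcal/mol, and the lower barrier is the fluoro member's.

For the fluoro member the barrier at B3LYP-D3(BJ)/def2-SVP is 5.6 kcal/mol, for the trifluoromethyl member it is 8.1 kcal/mol: the two lie 2.5 kcal/mol apart, and the fluoro member has the lower barrier.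

Set against B3LYP/def2-SVP, B3LYP-D3(BJ)/def2-SVP moves the fluoro member's barrier by -6.9 kcal/mol and the trifluoromethyl member's by -8.1 kcal/mol; the trifluoromethyl member's barrier less the fluoro member's makes a gap of +3.7 kcal/mol before the change and of +2.5 kcal/mol after, a move of 1.2 kcal/mol.

Taking the counted pairs of the class together, 438 pairs of 420 reactions, the sizes of the moves have these medians: 7.5 kcal/mol for a barrier, 0.6 kcal/mol for a gap; for eight of ten gaps the move is 1.2 kcal/mol or less; where the gap is called at B3LYP/def2-SVP, in 279 pairs, the order holds at B3LYP-D3(BJ)/def2-SVP in 239, turns in 2 and is too close to call in 38; the class's count takes in this pair too.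

With a further pair of the class in view, the estimate of the gap at B3LYP-D3(BJ)/def2-SVP is the gap at B3LYP/def2-SVP, to within 1.2 kcal/mol in eight cases of ten; a single barrier is another matter: its median move, 7.5 kcal/mol, is at least twice the gap's, 0.6 kcal/mol; how true either level is lies outside these numbers.

For this pair the gap's move is 1.2 kcal/mol: within the 1.2 kcal/mol that covers eight cases of ten; and the order stands: the lower barrier is the fluoro member's at B3LYP/def2-SVP and at B3LYP-D3(BJ)/def2-SVP.

How often such an estimate holds was counted on some computed cases of the class; for further cases it may hold less often.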